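As drawn, `C/[N+:6]([CH2-:9])=[CH:2]\C#N.C[C:5](C=O)=[CH2:7]>>C[N:6]1[CH2:9][C@:5](C)(C=O)[CH2:7][C@@H:2]1C#N` has a cyano group on C2 of the ylide and a methyl group on N6, the atom between C2 and the methylene end C9; the alkene bears a methyl group and a formyl group on C5, and its other end, C7, carries only hydrogens. The step drawn here, read from left to right, is a 1,3-dipolar cycloaddition of an azomethine ylide to an alkene.

The ylide `[CH2-:9]/[N+:6](C)=[CH:2]/C#N` is an open chain with two formal charges, positive on N6 and negative on C9, and N6 is double-bonded to C2, which holds one hydrogen. The alkene `[CH2:7]=[C:5](C)C=O` is an aldehyde in which C5 is double-bonded to C7. The product `C[N:6]1[CH2:9][C@:5](C)(C=O)[CH2:7][C@@H:2]1C#N` is one neutral molecule built on a five-membered ring. Its ring runs N6, C9, C5, C7, C2. Two bonds are new: C2-C7 forms between the carbon with the cyano group and the methylene end of the alkene, and C9-C5 forms between the methylene end of the ylide and the carbon with the formyl group. C7-C5 drops to a single bond. In the product N6 has three single bonds, and neither N6 nor C9 carries a formal charge. C5 and C2 are stereocentres, each drawn with a defined configuration.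

Each reaction energy is taken between the separate, relaxed molecules of the two sides; all energies are electronic energies in the gas phase; both levels are run on one set of geometries, from B3LYP-D3(BJ)/def2-SVP. The reaction energy of this step is -56.2 kcal/mol at M06-2X/def2-TZVP, -60.9 kcal/mol at ωB97M-V/def2-TZVP; that is a shift of -4.7 kcal/mol. Among the 449 steps counted for this class, the shift has a median of -4.5 kcal/mol, eight of ten from -5.3 kcal/mol to -3.6 kcal/mol; this step, one of those counted, lies inside that span. For a further step in this class, take 4.5 kcal/mol off the value at M06-2X/def2-TZVP, and the result estimates that step's reaction energy at ωB97M-V/def2-TZVP, with a margin of 0.9 kcal/mol, as far as that span reaches from the median; it is the shift's spread that the margin measures: how near either level comes to the true value is another matter. Worked on this step, -56.2 kcal/mol less 4.5 kcal/mol makes -60.7 kcal/mol; the calculation at ωB97M-V/def2-TZVP has -60.9 kcal/mol, 0.2 kcal/mol away, inside the margin.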